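Take the groups on the reacting atoms in `C[C:9](C)=[CH2:5].C=[CH:7][N:6](C)C>>C=[CH:7][C:9](C)(C)[CH2:5][N:6](C)C` as drawn: C9 carries two methyl groups and C5 two hydrogens, while C7 carries one hydrogen and a methylene end, and N6 two methyl groups. The bonds that change in this step: a carbon-carbon bond forms, a carbon-nitrogen bond forms, a carbon-nitrogen bond breaks and a carbon-carbon double bond becomes a single bond; the members of its class, steps that start from two molecules, drawn from a public data set and recomputed here, share this pattern. Of a structure only the changing bonds, and which of them have an atom in common, decide on membership; 10 non-hydrogen atoms is the largest member's size. One partner, `[CH2:5]=[C:9](C)C`, is isobutene, with a double bond joining C9 and C5. The other, `C=[CH:7][N:6](C)C`, is a vinyl group on a dimethylamino nitrogen, and the N6-C7 single bond between them is the one that breaks. Neither molecule carries a formal charge or a ring as drawn. Read as a scheme, the step cuts the second molecule into a vinyl fragment and a dimethylamino fragment and places them on the two carbons of the isobutene double bond. The vinyl carbon C7 forms a new bond to C9, and N6 forms a new bond to C5. C9-C5 drops to a single bond. At the saddle point C5, C9, C7 and N6 form a ring of four atoms. In the product, `C=[CH:7][C:9](C)(C)[CH2:5][N:6](C)C`, C9 is a quaternary carbon bearing the vinyl group, two methyl groups and C5, and C5 is a methylene carbon bearing the dimethylamino group. Barriers from the separated molecules, in electronic energy, in the gas phase, on geometries optimised at B3LYP-D3(BJ)/def2-SVP. 69.5 kcal/mol at B3LYP/def2-SVP, 60.0 kcal/mol at B3LYP-D3(BJ)/def2-SVP: this step's barrier moves by -9.5 kcal/mol between the two. For that change the class's median is -7.1 kcal/mol over 217 steps computed alike; eight of ten lie between -9.3 kcal/mol and -5.9 kcal/mol; this step lies under the lower end of that span. For a next step computed alike expect the barrier at B3LYP-D3(BJ)/def2-SVP within 2.2 kcal/mol of its barrier at B3LYP/def2-SVP plus the class's median: eight of ten or more of the counted steps lay inside. With nothing added this step's barriers at B3LYP/def2-SVP and at B3LYP-D3(BJ)/def2-SVP lie 9.5 kcal/mol apart; the class's median added gives a sum of 62.4 kcal/mol, 2.4 kcal/mol away: outside the allowance. This step belongs to the 217 steps counted.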